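`N#CC[S@:7]([S:6][CH3:1])=[O:8]>>[CH2:1]=[S:6].N#CC[S:7][OH:8]`

`c1ccc([S@:7]([S:6][CH3:1])=[O:8])nc1>>[CH2:1]=[S:6].c1ccc([S:7][OH:8])nc1`

The pair shown is made of two reactions of a single class: each time, from left to right as drawn, a syn elimination of a thiosulfinate over five centres, giving a thiocarbonyl compound and a sulfenic acid.

Common to the two reactions is their reacting core. The left-hand side of each is a single molecule, a thiosulfinate in which S7 carries O8 by a double bond and is joined to S6, while S6 carries the methyl carbon C1, one of whose hydrogens is H1. The right-hand side of each consists of two molecules: the thiocarbonyl compound made up of C1 and S6, and a sulfenic acid in which S7 carries the hydroxyl group formed by O8 and the former H1.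

H1-O8 is a new bond on the right-hand side, whereas H1-C1 and S6-S7 are lost. C1-S6 rises to a double bond, and S7-O8 drops to a single bond.

The one group that is changed is the carbon substituent on S7: a cyanomethyl group in the cyanomethyl member, a 2-pyridyl group in the 2-pyridyl member. It therefore sits directly on an atom whose bonds change. In the cyanomethyl member, S7 is bonded to the methylene carbon of the group, and the cyano group stands one carbon away from S7. In the 2-pyridyl member, S7 is bonded to the ring carbon next to the ring nitrogen. On the right-hand side, the group stands on S7 of the sulfenic acid.

Only the level changes; the reaction energies stay electronic and in the gas phase; one definition serves both members: right-hand side less left-hand side, taken between the separate, relaxed molecules of the two sides; at neither level is a structure relaxed again: reactants and products stand as optimised at B3LYP-D3(BJ)/def2-SVP; lower means further towards the negative; at 1.0 kcal/mol or less apart, two reaction energies are too close to call.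

The cyanomethyl member's reaction energy at B3LYP-D3(BJ)/def2-SVP amounts to 19.6 kcal/mol, the 2-pyridyl member's to 16.9 kcal/mol; the difference comes to 2.7 kcal/mol, and the lower value belongs to the 2-pyridyl member.

The cyanomethyl member has a reaction energy of 27.2 kcal/mol at B3LYP-D3(BJ)/def2-TZVP, the 2-pyridyl member one of 24.9 kcal/mol: a difference of 2.3 kcal/mol, and the 2-pyridyl member lies lower.

The difference, the 2-pyridyl member's reaction energy less the cyanomethyl member's, is itself a reaction energy: that of a formal exchange, the 2-pyridyl member's reaction run forwards and the cyanomethyl member's run backwards.

As the level changes, the cyanomethyl member's reaction energy shifts by +7.6 kcal/mol, the 2-pyridyl member's by +8.0 kcal/mol; the difference was -2.7 kcal/mol and becomes -2.3 kcal/mol: a change of 0.4 kcal/mol.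

The count for this class covers 82 pairs built from 64 reactions: this change of level shifts a reaction energy by 7.2 kcal/mol and the difference within a pair by 0.6 kcal/mol, median sizes; in eight pairs out of ten the difference changes by at most 1.4 kcal/mol; a lower member is named at B3LYP-D3(BJ)/def2-SVP in 65 pairs; at B3LYP-D3(BJ)/def2-TZVP that member stays lower in 58, gives way in none, and the call is too close in 7; the pairs counted for the class include this pair.

For one more pair from the class, estimate the difference at B3LYP-D3(BJ)/def2-TZVP by the one at B3LYP-D3(BJ)/def2-SVP; eight times out of ten the two lie within 1.4 kcal/mol; of the 65 ranked pairs the ranking survives in 58; one reaction energy alone shifts by 7.2 kcal/mol in the median, at least double the 0.6 kcal/mol of a difference; the counts compare one setting with the other and give no verdict on either level.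

Held against that rule, this pair's difference changes by 0.4 kcal/mol, within the rule's 1.4 kcal/mol; at B3LYP-D3(BJ)/def2-SVP as at B3LYP-D3(BJ)/def2-TZVP, the lower reaction energy belongs to the 2-pyridyl member.

How often such an estimate holds was counted on some computed cases of the class; for further cases it may hold less often.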